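Notes to self on what "the barrier" means for this one. Groups first, in `c1ccc([C:6]#[N+:9][S-:7])cc1.C/[CH:3]=[CH:5]\CC#N>>C[C@@H:3]1[S:7][N:9]=[C:6](c2ccccc2)[C@@H:5]1CC#N`: a phenyl ring sits on C6, N9 stands next to C6, and S7 is the end atom on N9, with a formal plus charge on N9 and a formal minus charge on S7. On the other partner, C3 carries a methyl group and C5 carries a cyanomethyl group, drawn cis across C5-C3. As drawn, from left to right, this step is a 1,3-dipolar cycloaddition of a nitrile sulfide to an alkene. Two bonds form: C6-C5 and S7-C3. C5-C3 drops to a single bond, and C6-N9 is drawn triple on the left and double on the right. The product is drawn with a five-membered ring holding one sulfur and one nitrogen.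

The forecaster reasoned that a nitrile sulfide was a high-energy reactive dipole. It reasoned that the large sulfur end bonded readily to carbon. The forecaster judged the alkene only weakly activated. It argued that one methylene insulated the cyano group from the double bond. It concluded that the two substituents would have a small net effect. The forecaster expected a barrier somewhat above that of a terminal alkene because of the internal disubstitution. The forecaster reasoned that the reaction energy should be negative because two pi bonds would become two sigma bonds and the dipole would lose its charge-separated character. It thought that lost conjugation of the phenyl group would offset part of this, but that premise is mistaken: the phenyl group stays conjugated with the C6-N9 double bond in the product.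

Now the calculation. Unless something else is named, an energy here is an electronic energy at ωB97M-V/def2-TZVP on geometries from B3LYP-D3(BJ)/def2-SVP in the gas phase and a barrier is counted from the separated molecules. The starting number is a 9.1 kcal/mol barrier in electronic energy above the separated molecules at ωB97M-V/def2-TZVP//B3LYP-D3(BJ)/def2-SVP in the gas phase. The blind forecast of 13.0 kcal/mol for the barrier in electronic energy above the separated molecules at ωB97M-V/def2-TZVP//B3LYP-D3(BJ)/def2-SVP in the gas phase was 3.9 kcal/mol too high.

Next, the kinds of energy for the same saddle point. Zero-point energy gives a 9.9 kcal/mol barrier in electronic energy with zero-point energy above the separated molecules at ωB97M-V/def2-TZVP//B3LYP-D3(BJ)/def2-SVP in the gas phase. Enthalpy gives a 9.4 kcal/mol barrier in enthalpy above the separated molecules at ωB97M-V/def2-TZVP//B3LYP-D3(BJ)/def2-SVP in the gas phase. The free energy of activation is the free-energy difference between the transition state and its starting point at a given temperature and standard state, the quantity that enters a rate expression. Here the calculation has a 23.2 kcal/mol barrier in free energy (harmonic, 1 atm) above the separated molecules at ωB97M-V/def2-TZVP//B3LYP-D3(BJ)/def2-SVP in the gas phase. The low modes after Grimme bring a 23.7 kcal/mol barrier in free energy (low modes after Grimme, 1 atm) above the separated molecules at ωB97M-V/def2-TZVP//B3LYP-D3(BJ)/def2-SVP in the gas phase. The other standard state brings a 21.3 kcal/mol barrier in free energy (harmonic, 1 M) above the separated molecules at ωB97M-V/def2-TZVP//B3LYP-D3(BJ)/def2-SVP in the gas phase and a 21.8 kcal/mol barrier in free energy (low modes after Grimme, 1 M) above the separated molecules at ωB97M-V/def2-TZVP//B3LYP-D3(BJ)/def2-SVP in the gas phase.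

Now the same structures at other levels: keeping the structures of the saddle point and of the minima on both sides as B3LYP-D3(BJ)/def2-SVP gave them, the barrier in electronic energy above the separated molecules in the gas phase is 4.6 kcal/mol at B3LYP-D3(BJ)/def2-SVP, 5.0 kcal/mol at B3LYP-D3(BJ)/6-31G(d), 7.9 kcal/mol at B3LYP-D3(BJ)/def2-TZVP, 8.9 kcal/mol at M06-2X/6-311+G(d,p) and 9.1 kcal/mol at ωB97M-V/def2-TZVP. One at a time, set against B3LYP-D3(BJ)/def2-SVP, B3LYP-D3(BJ)/6-31G(d)//B3LYP-D3(BJ)/def2-SVP moves the barrier, counted from the separated molecules, by 0.4 kcal/mol: the two values count as about the same; both barriers are in electronic energy in the gas phase. Then, set against B3LYP-D3(BJ)/def2-SVP, B3LYP-D3(BJ)/def2-TZVP//B3LYP-D3(BJ)/def2-SVP raises the barrier, counted from the separated molecules, by 3.3 kcal/mol; both barriers are in electronic energy in the gas phase. And set against B3LYP-D3(BJ)/def2-SVP, M06-2X/6-311+G(d,p)//B3LYP-D3(BJ)/def2-SVP raises the barrier, counted from the separated molecules, by 4.3 kcal/mol; both barriers are in electronic energy in the gas phase.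

Solvent comes last. For the first solvent, the barrier, counted from the separated molecules, rises by 1.7 kcal/mol on the way from the gas phase into a conductor-like polarizable continuum model of toluene, at B3LYP-D3(BJ)/def2-SVP, in electronic energy. Its second model says that the barrier, counted from the separated molecules, rises by 3.6 kcal/mol on the way from the gas phase into the SMD (solvation model based on density) continuum model of toluene, at B3LYP-D3(BJ)/def2-SVP, in electronic energy. For the second solvent, the barrier, counted from the separated molecules, rises by 3.0 kcal/mol on the way from the gas phase into a conductor-like polarizable continuum model of acetonitrile, at B3LYP-D3(BJ)/def2-SVP, in electronic energy. Its second model says that the barrier, counted from the separated molecules, rises by 3.9 kcal/mol on the way from the gas phase into the SMD (solvation model based on density) continuum model of acetonitrile, at B3LYP-D3(BJ)/def2-SVP, in electronic energy.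

So where does the step lead? The path ends on a -42.7 kcal/mol reaction energy in electronic energy between the minima at the two ends of the path at ωB97M-V/def2-TZVP//B3LYP-D3(BJ)/def2-SVP in the gas phase. The same path shows a -33.7 kcal/mol reaction energy in electronic energy between the minima at the two ends of the path at B3LYP-D3(BJ)/def2-SVP in the gas phase. The step also has a -51.7 kcal/mol reaction energy in electronic energy between the separate, relaxed molecules of the two sides at ωB97M-V/def2-TZVP//B3LYP-D3(BJ)/def2-SVP in the gas phase. The blind forecast of -42.0 kcal/mol for the reaction energy in electronic energy between the separate, relaxed molecules of the two sides at ωB97M-V/def2-TZVP//B3LYP-D3(BJ)/def2-SVP in the gas phase was 9.7 kcal/mol too high.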